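`N#CC[N:7]=[N+:6]=[N-:1].CC/[CH:2]=[CH:9]/C`

A cyanomethyl group sits on N7, the substituted end of the azide `N#CC[N:7]=[N+:6]=[N-:1]`; N6 is the central nitrogen and N1 the terminal one. In the alkene `CC/[CH:2]=[CH:9]/C`, C2 carries an ethyl group and a hydrogen, C9 carries a methyl group and a hydrogen, and the two alkyl groups stand trans across the double bond. The whole step reads `N#CC[N:7]=[N+:6]=[N-:1].CC/[CH:2]=[CH:9]/C>>CC[C@@H:2]1[N:1]=[N:6][N:7](CC#N)[C@H:9]1C`.

As drawn, from left to right, this step is a 1,3-dipolar cycloaddition of an azide to an alkene.

Which bonds are new on the product side? N7-C9 forms, and N1-C2 forms.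

Which bonds are gone? No atom leaves its partner in the drawing. N7-N6 drops to a single bond, and C9-C2 drops to a single bond.

What is the product? The molecule `CC[C@@H:2]1[N:1]=[N:6][N:7](CC#N)[C@H:9]1C` is a five-membered ring of three nitrogens and two carbons, in the sequence C2, N1, N6, N7, C9. N7 is now bonded to three atoms: N6, C9 and the methylene carbon of the cyanomethyl group.

What has become of the formal charges? The plus on N6 and the minus on N1 belong to the azide alone, and the product is drawn with no formal charge. C2 and C9 are stereocentres as drawn.

All energies are electronic energies in the gas phase; a reaction energy is the difference between the separate, relaxed molecules of the two sides; both levels are run on one set of geometries, from B3LYP-D3(BJ)/def2-SVP.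

This step's reaction energy reads -25.9 kcal/mol at B3LYP/def2-SVP and -33.3 kcal/mol at B3LYP-D3(BJ)/def2-SVP, a shift of -7.4 kcal/mol.

Over 636 counted steps of this class, the median shift is -7.5 kcal/mol and eight of ten fall between -9.2 kcal/mol and -6.0 kcal/mol; among those counted, this step lies inside that span.

For a further step of this class, the estimate of the reaction energy at B3LYP-D3(BJ)/def2-SVP is the value at B3LYP/def2-SVP less 7.5 kcal/mol; the margin is 1.7 kcal/mol, as far as that span reaches from the median; such a margin covers the move from one level to the other and says nothing of the error left at the second.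

This step by the rule: -25.9 kcal/mol less 7.5 kcal/mol comes to -33.4 kcal/mol, where B3LYP-D3(BJ)/def2-SVP gives -33.3 kcal/mol; the difference, 0.1 kcal/mol, is inside the margin.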